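Which bonds have to be made and broken in the step `N#Cc1cccc(-c2ccc[c:9]([N:3]=[N+:8]=[N-:4])[n:6]2)c1>>N#Cc1cccc(-c2ccc[c:9]3[n:3][n:8][n:4][n:6]23)c1`, and what stands at the reacting atoms?

The step drawn here, read from left to right, is an azide-tetrazole ring closure.

The one bond to make is N6-N4, and the drawing breaks no bond outright. N6 is the ring nitrogen of a pyridine, and N4 is the terminal nitrogen of the azide group on the neighbouring ring carbon C9. On the left stands a pyridine with a substituent on each of the two carbons flanking N6: the azide group on C9, and on the other side a benzene ring that carries a cyano group meta to the link between the two rings. The azide chain runs from C9 through N3 and N8 to N4; N8 bears a formal positive charge and N4 a formal negative charge. On the right stands a molecule with no formal charges, in which N3, N8, N4, N6 and C9 make up a five-membered ring of four nitrogens and one carbon. That ring is fused to the six-membered ring, and the two rings share the atoms C9 and N6. N6 has two neighbours on the left and three on the right: C9, the carbon bearing the benzene ring, and N4. The terminal N4 has N8 as its one neighbour on the left, and N8 and N6 on the right. C9-N3, a single bond on the left, gains double-bond character in the new ring.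

By reaction energy is meant the difference between the reactant and the product, each at its lowest located minimum; the two levels differ in how the energy is computed, not in the structures: the geometries are those of B3LYP-D3(BJ)/def2-SVP; the energies are electronic, in the gas phase. This step's reaction energy reads 4.0 kcal/mol at B3LYP-D3(BJ)/def2-SVP and -2.0 kcal/mol at ωB97M-V/def2-TZVP; that is a shift of -6.0 kcal/mol; so the reaction energy changes sign with the level. In this class, with 401 steps counted, the shift has a median of -5.7 kcal/mol, eight of ten from -6.2 kcal/mol to -5.1 kcal/mol; this step is among those counted and lies inside that span. As to a further step of the class, take 5.7 kcal/mol off its reaction energy at B3LYP-D3(BJ)/def2-SVP to estimate the one at ωB97M-V/def2-TZVP, give or take 0.6 kcal/mol, that span's farthest reach from its median; it is the shift's spread that the margin measures: how near either level comes to the true value is another matter. For this step the rule yields 4.0 kcal/mol less 5.7 kcal/mol, that is -1.7 kcal/mol; at ωB97M-V/def2-TZVP the calculation gives -2.0 kcal/mol; the difference, 0.3 kcal/mol, is inside the margin.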